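Which groups sit on the reacting atoms? Look at `C[n:3]1[n:7][n:2][c:5](-c2ccccc2-c2ccc(Cl)cc2)[n:8]1>>C[N-:3][N+:8]#[C:5]c1ccccc1-c1ccc(Cl)cc1.[N:7]#[N:2]`: you find a methyl group on N3 and an aryl group on C5. What is that aryl group? It is a benzene ring, and the ring carbon next to its link to C5 carries a second benzene ring, which has a chlorine para to its own link.

As drawn, from left to right, this step is a loss of dinitrogen from a 2-substituted tetrazole to a nitrile imine.

What does the reactant's ring contain? You count five ring atoms, four nitrogens and one carbon, and you can walk them in the order N3, N7, N2, C5, N8 and back to N3. N3 has N7 and N8 as its ring neighbours, and C5 has N2 and N8. No formal charge is drawn on the left side.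

Which bonds are gone on the product side? C5-N2 breaks, and N3-N7 breaks. Which bonds are new? None: each bond on the right joins atoms that are already joined on the left.

What do you find on the right, then? You find two molecules. One is `[N:7]#[N:2]`, made of N7 and N2, with a triple bond drawn between them. The other is the open chain `C[N-:3][N+:8]#[C:5]c1ccccc1-c1ccc(Cl)cc1`. Its methyl group stands on N3, which is drawn with a negative charge. N3 is joined to N8, which is drawn with a positive charge, and N8 is joined to C5 by a drawn triple bond. C5 carries the aryl group.

Reaction energies are differences between the separate, relaxed molecules of the two sides; both levels are run on one set of geometries, from B3LYP-D3(BJ)/def2-SVP; the comparison is of electronic energies in the gas phase.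

This step's reaction energy reads 21.6 kcal/mol at M06-2X/def2-TZVP and 25.6 kcal/mol at ωB97M-V/def2-TZVP: a shift of +4.0 kcal/mol.

Over 274 counted steps of this class, the same change of level shifts the reaction energy by +3.6 kcal/mol in the median, by +3.0 kcal/mol to +5.4 kcal/mol in eight of ten; this step, one of those counted, lies inside that span.

On a further step of the class, add 3.6 kcal/mol to its reaction energy at M06-2X/def2-TZVP to estimate the one at ωB97M-V/def2-TZVP, usually to within 1.8 kcal/mol, that span's farthest reach from its median; what the margin covers is the shift's spread among the counted steps, not the error of either level.

Applied to this step, the rule turns 21.6 kcal/mol into 25.2 kcal/mol (plus 3.6 kcal/mol), against 25.6 kcal/mol at ωB97M-V/def2-TZVP; the difference, 0.4 kcal/mol, is inside the margin.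

How often such an estimate holds was counted on some computed cases of the class; for further cases it may hold less often.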